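The step is drawn as `C[C@@:1](N)([CH2:7]O)[CH2:3][O:9]N>>C[C@:1](N)([O:9]N)[CH2:3][CH2:7]O`. What changes in this step is this: a carbon-carbon bond forms, a carbon-oxygen bond forms, a carbon-carbon bond breaks and a carbon-oxygen bond breaks; the class of this step holds steps that start from one molecule, taken from two public data sets and computed anew, that share one pattern of such changes with it. The sorting looks at the changing bonds and at which of them share an atom, at nothing beyond in the molecule; the members hold up to 10 non-hydrogen atoms.

The bonds to be made and broken carry these labels: C3-C7 forms, C1-O9 forms, C1-C7 breaks and C3-O9 breaks. The reactant `C[C@@:1](N)([CH2:7]O)[CH2:3][O:9]N` is one open-chain molecule, and no atom in it bears a formal charge. C1 is a quaternary carbon and a stereocentre, bearing a methyl group, an amino group and the two methylene carbons C7 and C3. C7 carries a hydroxyl group. C3 carries O9, and O9 is bonded in turn to the nitrogen of a second amino group. C3 and C7 are linked through C1, with no bond between them in the reactant. C1 and O9 are linked through C3 in the same way. In the product `C[C@@:1](N)([CH2:3][CH2:7]O)[O:9]N`, C1 bears O9 in the place of C7, which gives it an aminooxy group, and C3 bears C7 in the place of O9, which gives a two-carbon chain ending in the hydroxyl group. At the saddle point the reacting atoms C1, C7, C3 and O9 form a ring of four atoms.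

One level throughout, B3LYP-D3(BJ)/def2-SVP, gas phase, geometries and harmonic frequencies included; in this class one molecule passes through the saddle point; each barrier is taken from the minimum at the reactant end of the path. Vibrations keep half a quantum each even at absolute zero: the zero-point energy; its change on the way to the saddle point goes into the barrier. This step's barrier: 80.0 kcal/mol in electronic energy, 75.9 kcal/mol with zero-point energy; the correction is -4.1 kcal/mol. Among 92 steps of this class the correction runs from -5.2 kcal/mol to -3.1 kcal/mol in four cases of five, with -4.3 kcal/mol as its median; the step told here lies inside that range. On a further step of the class take 4.3 kcal/mol off the electronic barrier and keep a margin of 1.2 kcal/mol: that held in at least four of five counted steps. What the median correction gives here, 75.7 kcal/mol, misses the computed 75.9 kcal/mol by 0.2 kcal/mol: inside the margin.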